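Which way round does this alkyne add to this ylide, and what barrier does each orientation have?

Begin with the drawings, and look at what sits on the reacting atoms. One molecule is `C/[N+:4]([CH2-:8])=[CH:7]/[C:5](C)=O`. N4 carries a methyl group and stands between two carbons: C8 is a bare methylene end, and C7 bears one hydrogen and the acetyl group, joined through C5. The other molecule is `c1cc([C:3]#[CH:6])co1`. C3 carries the furan ring, while C6 is the terminal carbon with its hydrogen.

Each end of the ylide has to bond to one alkyne carbon, and there are two ways to pair them. The path names go by C7, the substituted end of the ylide, which lands either on C3, the substituted alkyne carbon, or on C6, the unsubstituted one. The substituted carbon at substituted carbon path forms C7-C3 and C8-C6, as drawn in `C/[N+:4]([CH2-:8])=[CH:7]/[C:5](C)=O.c1cc([C:3]#[CH:6])co1>>C[N:4]1[CH2:8][CH:6]=[C:3](c2ccoc2)[C@H:7]1[C:5](C)=O`. The substituted carbon at unsubstituted carbon path forms C7-C6 and C8-C3, and its product is `CC(=O)[C@H]1C=C(c2ccoc2)CN1C`. Both products hold a five-membered ring containing the nitrogen, and the triple bond of the alkyne has become a double bond in that ring, while the N4-C7 double bond has become a single bond.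

From these structures one would expect C8 to be the more nucleophilic end, since the acetyl group should draw charge away from C7. The forecaster reasoned that the furan ring would polarise the alkyne toward attack at C6, which would pair C8 with C6. Against this, the acetyl group on C7 and the furan ring on C3 would meet across a forming bond on that path, and the approach should be repulsive. On the alternative path C3 would meet the unencumbered C8, and C7 would meet the small terminal C6. The forecaster judged that this repulsion would outweigh the electronic preference. The forecaster expected that the substituted carbon at unsubstituted carbon path would have the lower barrier.

Unless something else is named, an energy here is an electronic energy at ωB97M-V/def2-TZVP on geometries from B3LYP-D3(BJ)/def2-SVP in the gas phase and a barrier is counted from the separated molecules. The blind forecast that the substituted carbon at unsubstituted carbon path would have the lower barrier does not hold: the barrier in electronic energy above the separated molecules at ωB97M-V/def2-TZVP//B3LYP-D3(BJ)/def2-SVP in the gas phase on the substituted carbon at substituted carbon path, 5.9 kcal/mol, and that on the substituted carbon at unsubstituted carbon path, 6.9 kcal/mol, are about the same.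

Now follow the new bonds to the saddle points. The bond orders are of Wiberg's kind, in the IAO basis, at B3LYP-D3(BJ)/def2-SVP. One path shows C7-C3 at 2.79 Å and C8-C6 at 2.18 Å at the transition state of the substituted carbon at substituted carbon path. On average the two forming bonds stand at 23% of their change in bond order. The other path shows C7-C6 at 2.41 Å and C8-C3 at 2.34 Å at the transition state of the substituted carbon at unsubstituted carbon path. On average the two forming bonds stand at 25% of their change in bond order.

Now put the two paths next to each other. In the calculation, the barrier in electronic energy above the separated molecules at ωB97M-V/def2-TZVP//B3LYP-D3(BJ)/def2-SVP in the gas phase of the substituted carbon at unsubstituted carbon path and that of the substituted carbon at substituted carbon path lie 1.0 kcal/mol apart, which counts as about the same. The substituted carbon at substituted carbon path and the substituted carbon at unsubstituted carbon path lie too close to name a winner. Where the two paths end, the reaction energy in electronic energy between the separate, relaxed molecules of the two sides at ωB97M-V/def2-TZVP//B3LYP-D3(BJ)/def2-SVP in the gas phase on the substituted carbon at substituted carbon path, -73.1 kcal/mol, and that on the substituted carbon at unsubstituted carbon path, -72.3 kcal/mol, are about the same.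

What, then, differs between the two saddle points? The synchronicity at the transition state of the substituted carbon at substituted carbon path, 0.59, is smaller than that at the transition state of the substituted carbon at unsubstituted carbon path, 0.94. Taking the new bonds one against the other, at the transition state of the substituted carbon at substituted carbon path, C8-C6 is further along than C7-C3. For the other pairing, at the transition state of the substituted carbon at unsubstituted carbon path, C8-C3 and C7-C6 are about equally far along. As for the place of the saddle point along the reaction, the transition state is early in both paths.

One further pair of barriers comes from the method that supplied the geometries. The barrier in electronic energy above the separated molecules at B3LYP-D3(BJ)/def2-SVP in the gas phase on the substituted carbon at unsubstituted carbon path, 4.0 kcal/mol, is higher than that on the substituted carbon at substituted carbon path, 0.9 kcal/mol.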